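The bonds to break in `CC(=O)N(C)[C:7]1=[C:1](C)[CH2:6][S@:8](=O)[O:2][CH2:3]1>>CC(=O)N(C)[C:7]([C:1](C)=[CH2:6])=[CH2:3].O=[S:8]=[O:2]` are C6-S8 and C3-O2. C6-C1 rises to a double bond, C7-C3 rises to a double bond, O2-S8 rises to a double bond, and C1-C7 drops to a single bond. The step drawn here, read from left to right, is a retro-hetero-Diels-Alder loss of sulfur dioxide from a sultine to a diene.

Reading the reactant atom by atom: its ring holds six atoms, in the sequence C7, C1, C6, S8, O2, C3, with the ring double bond between C7 and C1. C1 carries a methyl group. C7 carries a nitrogen that bears a methyl group and an acetyl group, and this amide unit comes through unchanged in `[CH2:6]=[C:1](C)[C:7](=[CH2:3])N(C)C(C)=O`. C6 links C1 to S8, and O2 links S8 to C3. S8 also carries an oxygen outside the ring, and S8 leaves with that oxygen and O2 as `O=S=O`. The diene keeps C3, C7, C1 and C6 as a chain of four carbons, with C1-C7 as the middle link and a methylene carbon at each end.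

Conventions, for later me. The level is B3LYP-D3(BJ)/def2-SVP in the gas phase, the energies are given in electronic energy and a barrier is counted from the minimum at the reactant end of the path, unless something else is named. Bond orders are Wiberg bond orders in the IAO basis.

Now walk the path. Look at C6-S8 and C3-O2, the two links between the sulfur unit and the carbon chain: once 3% of the stretch of the path in which the bonds change lies behind, the electronic energy at B3LYP-D3(BJ)/def2-SVP in the gas phase has come to 3.4 kcal/mol above the minimum at the reactant end of the path; C6-S8 measures 1.99 Å (bond order 0.73), C3-O2 measures 1.50 Å (0.87).

Where on the path does the transition state lie? The transition state is reached at 40% of the stretch of the path in which the bonds change. And how high does it stand? The path has a 16.0 kcal/mol barrier in electronic energy above the minimum at the reactant end of the path at B3LYP-D3(BJ)/def2-SVP in the gas phase. Beside it stands a 20.5 kcal/mol barrier in electronic energy above the minimum at the reactant end of the path at ωB97M-V/def2-TZVP//B3LYP-D3(BJ)/def2-SVP in the gas phase.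

How far along in bond order is the transition state? At the transition state the two breaking bonds stand, on average, at 54% of their change in bond order; under 40% counts as early and over 60% as late, so it is central; the per cent of the stretch measures something else, the place on the way. In the calculation, the reacting atoms at the transition state form a ring of six atoms, endo. The path has a single stage.

Back to the same two links, C6-S8 and C3-O2, out towards the far side of the stretch: once 99% of the stretch of the path in which the bonds change lies behind, the electronic energy at B3LYP-D3(BJ)/def2-SVP in the gas phase has come to 8.2 kcal/mol above the minimum at the reactant end of the path; C6-S8 measures 2.70 Å (bond order 0.12), C3-O2 measures 2.61 Å (0.05). Overall the step comes out with a reaction energy of 6.3 kcal/mol in electronic energy between the minima at the two ends of the path at B3LYP-D3(BJ)/def2-SVP in the gas phase.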